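`C[C:5](O[N:8](C)[C:1]#N)=[O:4]`

Three groups sit on N8 in the step `C[C:5](O[N:8](C)[C:1]#N)=[O:4]>>C[C@:5]1([O:4][C:1]#N)O[N:8]1C`: a methyl group, a cyano group bound through C1, and an acetoxy group bound through its singly bonded oxygen. That oxygen links N8 to the carbonyl carbon C5, which carries a methyl group and the doubly bonded O4. C1 is triply bonded to the unlabelled nitrogen of the cyano group and singly bonded to N8. The reactant contains no ring as drawn. Reactant and product are made of the same atoms, and neither carries a formal charge. By its class are meant the steps of two public data sets, computed anew, that share its pattern of bonds formed, broken and changed in order between the same elements. Two bonds form, one breaks, and a fourth bond changes its order. N8-C1 breaks, which takes the cyano group off N8; C1-O4 forms, which places the same group on O4, its triple bond unchanged as drawn. C5-O4 drops to a single bond, so O4 now joins C5 to C1. N8-C5 forms, and with the oxygen that joined these two atoms in the reactant it closes a ring of three atoms. In the product `C[N:8]1O[C@:5]1(C)[O:4][C:1]#N`, C5 bears four different neighbours, namely the methyl group, N8, the ring oxygen and O4, and it is drawn with one configuration; N8 keeps its methyl group and has C5 and the ring oxygen as its ring neighbours. At the saddle point the atoms N8, C1, O4 and C5 form a ring of four atoms. Geometries from B3LYP-D3(BJ)/def2-SVP; on them electronic energies in the gas phase, barriers from the minimum at the reactant end of the path. 72.4 kcal/mol at M06-2X/def2-TZVP, 71.9 kcal/mol at ωB97M-V/def2-TZVP: this step's barrier moves by -0.5 kcal/mol between the two. That move has a median of -0.6 kcal/mol in its class (96 steps computed alike) and runs from -2.4 kcal/mol to +0.5 kcal/mol in eight of ten: this step lies inside that span. What to allow for on a next step of this class computed alike: 1.8 kcal/mol around the barrier at M06-2X/def2-TZVP with the class's median added, as in eight of ten or more of these steps. On this step itself 72.4 kcal/mol with the median added gives 71.8 kcal/mol, 0.1 kcal/mol from the 71.9 kcal/mol at ωB97M-V/def2-TZVP: within that allowance; with nothing added the two barriers lie 0.5 kcal/mol apart; this step is itself among the 96 steps counted.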